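`Cl[C:9]#[N+:5][N-:6]c1ccccc1.COC[CH:4]=[CH2:2]`

Student: How do these two molecules end up as one ring, and how high is the barrier on the way?

Tutor: Start with the bonds that have to be made. Two bonds form, C9-C4 and N6-C2, while C4-C2 drops to a single bond and C9-N5 drops from a triple to a double bond. Nothing leaves: every atom of both partners ends up in the product. The reaction as drawn is `Cl[C:9]#[N+:5][N-:6]c1ccccc1.COC[CH:4]=[CH2:2]>>COC[C@@H:4]1[C:9](Cl)=[N:5][N:6](c2ccccc2)[CH2:2]1`.

Read the labels on it with me. On the left stands a chain of three heavy atoms, C9, N5 and N6. C9 carries the chlorine and a triple bond to N5. N5 carries the positive formal charge, and N6 carries the negative one and the phenyl ring. The other partner has a double bond between C4 and C2. C4 carries the methoxymethyl group, and C2 is the methylene end. The two ends of the chain meet the two alkene carbons: C9 meets C4, and N6 meets C2. The product holds a five-membered ring. Walking round it from C4, one meets C9, N5, N6 and C2, and then C4 again. The chlorine still sits on C9 and the phenyl ring on N6. C4 now carries the methoxymethyl group, a hydrogen, C9 and C2.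

As drawn, from left to right, this step is a 1,3-dipolar cycloaddition of a nitrile imine to an alkene.

What remains open is where the transition state lies on the path, how far the new bonds have come there, and how high the barrier is. Two conventions come in here. Unless something else is named, barriers are counted from the complex of the two partners and given in electronic energy, in the gas phase, at B3LYP-D3(BJ)/def2-SVP. Also, the bond orders are of Wiberg's kind, in the IAO basis.

Where does the transition state lie? 32% of the stretch of the path in which the bonds change lies before the transition state. Look there at C9-C4 and N6-C2: at 32% of the stretch of the path in which the bonds change, the electronic energy at B3LYP-D3(BJ)/def2-SVP in the gas phase is 7.6 kcal/mol above the complex of the two partners, with C9-C4 at 2.40 Å (bond order 0.19), N6-C2 at 2.51 Å (0.16).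

How far have the two new bonds come at that point? At the transition state the two forming bonds stand, on average, at 18% of their change in bond order; under 40% counts as early and over 60% as late, so it is early; the per cent of the stretch measures something else, the place on the way.

How high is the barrier? The calculation gives a 7.6 kcal/mol barrier above the complex of the two partners, in electronic energy at B3LYP-D3(BJ)/def2-SVP in the gas phase. Beside it stands an 8.2 kcal/mol barrier above the complex of the two partners, in electronic energy at ωB97M-V/def2-TZVP//B3LYP-D3(BJ)/def2-SVP in the gas phase.

The path has a single stage. Then look again at C9-C4 and N6-C2: at 98% of the stretch of the path in which the bonds change, the electronic energy at B3LYP-D3(BJ)/def2-SVP in the gas phase is 42.6 kcal/mol below the complex of the two partners, with C9-C4 at 1.58 Å (bond order 0.95), N6-C2 at 1.66 Å (0.89).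

From the point at 98% of that stretch the energy has 19.7 kcal/mol yet to fall to the minimum at the product end of the path. The calculation finds a -62.3 kcal/mol reaction energy between the minima at the two ends of the path, in electronic energy at B3LYP-D3(BJ)/def2-SVP in the gas phase.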